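`C/[N:9]=[N+:8](\C)[N-:1]C(=O)C(F)(F)F.C[C:7](C)=[CH2:3]>>C[N:9]1[N:8](C)[N:1](C(=O)C(F)(F)F)[C:7](C)(C)[CH2:3]1`

`CC(=O)[N-:1]/[N+:8](C)=[N:9]/C.C[C:7](C)=[CH2:3]>>CC(=O)[N:1]1[N:8](C)[N:9](C)[CH2:3][C:7]1(C)C`

The two reactions drawn here belong to one class: read from left to right, each is a 1,3-dipolar cycloaddition of an azimine to an alkene.

The trifluoroacetyl member and the acetyl member share the same alkene, isobutene, and the same chain of three nitrogens. Labels, for later: N9 is a terminal nitrogen, carrying a methyl group and double-bonded to N8. N8 is the central nitrogen, with its own methyl group and the formal positive charge. N1 is the other terminal nitrogen, with the formal negative charge. In the alkene, C3 is the methylene end and C7 is the carbon with two methyl groups.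

Two bonds form in each member: N9-C3 and N1-C7. Nothing is drawn as breaking. C3-C7 drops to a single bond, and N9-N8 drops to a single bond.

The one group that changes stands on N1: a trifluoroacetyl group in the trifluoroacetyl member, an acetyl group in the acetyl member. Its carbonyl carbon is bonded directly to N1, an atom of the new N1-C7 bond. Within the group, the change is at the carbon attached to the carbonyl carbon, which has three fluorines in one member and three hydrogens in the other.

Each product is a neutral, saturated ring of five atoms: three nitrogens in a row and two carbons. N1 still has its acyl group, N8 and N9 their methyl groups, and C7 its two methyl groups.

Each structure is optimised at B3LYP-D3(BJ)/def2-SVP, and the harmonic frequencies are computed on it at the same level; which barrier is the lower is said only for gaps over 1.0 kcal/mol; the barriers are given at B3LYP-D3(BJ)/def2-SVP, in the gas phase, all of them; a barrier means, for both members, the height above the separated molecules; the zero-point-corrected energy is the electronic energy plus the zero-point energy of the harmonic vibrations.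

In electronic energy the barrier is 7.0 kcal/mol for the trifluoroacetyl member and 8.3 kcal/mol for the acetyl member; between the two lies a gap of 1.3 kcal/mol, the trifluoroacetyl member being the lower.

The trifluoroacetyl member comes to a barrier of 8.3 kcal/mol in the zero-point-corrected energy, the acetyl member to one of 10.0 kcal/mol; between the two lies a gap of 1.7 kcal/mol, the trifluoroacetyl member being the lower.

Between electronic energy and the zero-point-corrected energy the two barriers move by +1.3 kcal/mol (the trifluoroacetyl member) and +1.7 kcal/mol (the acetyl member); taken as the acetyl member's barrier less the trifluoroacetyl member's, the gap is +1.3 kcal/mol in electronic energy and +1.7 kcal/mol in the zero-point-corrected energy, a move of 0.4 kcal/mol.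

Taking the counted pairs of the class together, 189 pairs of 162 reactions, the same change of the kind of energy moves a barrier by 1.7 kcal/mol in the median and a pair's gap by 0.2 kcal/mol, sizes without sign; eight of ten gaps move by 0.4 kcal/mol or less; where the gap is called in electronic energy, in 117 pairs, the order holds in the zero-point-corrected energy in 112, turns in none and is too close to call in 5; this pair is among those counted.

Turning to a further pair of the class, carry the gap over from electronic energy to the zero-point-corrected energy unchanged and allow 0.4 kcal/mol, which covers eight cases of ten; the barriers themselves move at least twice as far: 1.7 kcal/mol in the median against 0.2 kcal/mol; what is counted is what the change of the kind of energy does to a pair's gap, not the error of the harmonic treatment.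

This pair's gap moves by 0.4 kcal/mol, within the allowance of 0.4 kcal/mol; the order of the two holds, with the trifluoroacetyl member the lower in electronic energy as in the zero-point-corrected energy.

How often such an estimate holds was counted on some computed cases of the class; for further cases it may hold less often.

B3LYP-D3(BJ)/def2-SVP puts the electronic barriers too low: on the same geometries ωB97M-V/def2-TZVP gives 14.7 kcal/mol for the trifluoroacetyl member and 15.9 kcal/mol for the acetyl member.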